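Question: for the step `Clc1ccc(-c2cc[c:3]([N+:2]#[C-:5])cc2)cc1>>Clc1ccc(-c2cc[c:3]([C:5]#[N:2])cc2)cc1`, how high is the barrier, and how far does that number differ from one level of theory to another on a single set of optimised structures?

C3 is a carbon of a benzene ring, and the carbon opposite it in that ring bears a second benzene ring, which carries a chlorine atom. On C3 sits the isocyano group: N2 is bonded to C3 and has the positive formal charge, and C5, the terminal atom of the group, has the negative one. On the right-hand side N2 and C5 are still joined by a triple bond, but C5 is now the atom on C3, N2 is the terminal atom, and neither has a formal charge. So the C3-C5 bond forms and the C3-N2 bond breaks, while both rings and the chlorine atom stay as drawn.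

The step drawn here, read from left to right, is a rearrangement of an isocyanide to a nitrile.

The saddle point and the minima on both sides were optimised at B3LYP-D3(BJ)/def2-SVP, and every other level here is a single point on those structures. How high is the saddle point above the reactant, what energy separates the two sides, and what do the other levels give for the same structures?

Barriers are counted from the reactant at its lowest located minimum; unless something else is named they are given in electronic energy, in the gas phase, at B3LYP-D3(BJ)/def2-SVP. For this step the calculation finds a 42.0 kcal/mol barrier in electronic energy above the reactant at its lowest located minimum at B3LYP-D3(BJ)/def2-SVP in the gas phase. The overall step comes with a -19.3 kcal/mol reaction energy in electronic energy between the separate, relaxed molecules of the two sides at B3LYP-D3(BJ)/def2-SVP in the gas phase.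

Now the other levels, one after another. The first single point yields a 41.7 kcal/mol barrier in electronic energy above the reactant at its lowest located minimum at B3LYP/def2-SVP//B3LYP-D3(BJ)/def2-SVP in the gas phase. For the overall step it yields a -19.5 kcal/mol reaction energy in electronic energy between the separate, relaxed molecules of the two sides at B3LYP/def2-SVP//B3LYP-D3(BJ)/def2-SVP in the gas phase. Set against B3LYP-D3(BJ)/def2-SVP, B3LYP/def2-SVP//B3LYP-D3(BJ)/def2-SVP moves the barrier, counted from the reactant at its lowest located minimum, by 0.2 kcal/mol, which counts as about the same, both in electronic energy in the gas phase.

The next single point stays on the same basis set. Here the saddle point comes out with a 42.1 kcal/mol barrier in electronic energy above the reactant at its lowest located minimum at ωB97X-D/def2-SVP//B3LYP-D3(BJ)/def2-SVP in the gas phase. The overall step carries a -18.9 kcal/mol reaction energy in electronic energy between the separate, relaxed molecules of the two sides at ωB97X-D/def2-SVP//B3LYP-D3(BJ)/def2-SVP in the gas phase. Set against B3LYP-D3(BJ)/def2-SVP, ωB97X-D/def2-SVP//B3LYP-D3(BJ)/def2-SVP moves the barrier, counted from the reactant at its lowest located minimum, by 0.1 kcal/mol, which counts as about the same, both in electronic energy in the gas phase.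

The last single point brings a different basis set. On the same structures it yields a 38.4 kcal/mol barrier in electronic energy above the reactant at its lowest located minimum at ωB97X-D/6-311+G(d,p)//B3LYP-D3(BJ)/def2-SVP in the gas phase. The overall step then comes with a -20.9 kcal/mol reaction energy in electronic energy between the separate, relaxed molecules of the two sides at ωB97X-D/6-311+G(d,p)//B3LYP-D3(BJ)/def2-SVP in the gas phase. Set against B3LYP-D3(BJ)/def2-SVP, ωB97X-D/6-311+G(d,p)//B3LYP-D3(BJ)/def2-SVP lowers the barrier, counted from the reactant at its lowest located minimum, by 3.6 kcal/mol, both in electronic energy in the gas phase.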